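`CO[C@@H]1C[C:3](=[O:2])c2cc(C(N)=O)ncc21.[RuH2:5]<-1<-2(<-[P](C(C)C)(C(C)C)CC[NH:1]1CC[P]2(C(C)C)C(C)C)<-[C-]#[O+]`

The organic partner is a ketone: C3 carries O2 and sits in a five-membered ring fused to a pyridine, and an aromatic carbon of that pyridine is bonded directly to C3. The saturated part of the five-membered ring bears a methoxy group, and the pyridine bears a carboxamide group beside its ring nitrogen. The drawing sets this ketone, as a separate molecule, beside a ruthenium complex.

`CO[C@@H]1C[C:3](=[O:2])c2cc(C(N)=O)ncc21.[RuH2:5]<-1<-2(<-[P](C(C)C)(C(C)C)CC[NH:1]1CC[P]2(C(C)C)C(C)C)<-[C-]#[O+]>>CO[C@@H]1C[C@@H:3]([O-:2])c2cc(C(N)=O)ncc21.[RuH+:5]<-1<-2(<-[NH:1](CC[P]2(C(C)C)C(C)C)CC[P]1(C(C)C)C(C)C)<-[C-]#[O+]`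

The step is the shift of a hydride from a pincer complex of ruthenium to a carbonyl group, as far as the ion pair. The two molecules form a single complex at the start. The energies and coordinates were taken from OrbMol v2, which is a neural network potential. In the starting complex Ru5 bears carbon monoxide and an amine pincer with two diisopropylphosphino arms. Ru5 also carries H5 and a second hydride, and N1 carries H1. As the drawing has it, C3-H5 forms, and Ru5-H5 breaks. In the drawn end C3 holds O2 as an alkoxide and has become a stereocentre, while Ru5 carries a positive charge and keeps its second hydride, its carbon monoxide and its pincer.

The drawing leaves several matters open. How far has H5 travelled from Ru5 towards C3 at the top of the step? Does O2 meet H1 on the way? Does H5 part from the metal entirely once C3 holds it? Does H1 remain on N1? What does the passage cost, and where does it end? The three points answer in turn.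

Bond lengths at the start and the end are left out, as too few were checked. C3-H5 is 1.64 Å at the transition state, and Ru5-H5 comes to 1.80 Å in the transition structure. The angle Ru5-H5-C3 measures 143° in the transition structure. O2-C3 comes to 1.24 Å at the transition state. At the saddle point O2···H1 reads 1.93 Å, and at the saddle point N1-H1 reads 1.03 Å. The angle N1-H1-O2 measures 148° in the transition structure. At the saddle point Ru5-N1 measures 2.18 Å. At the end H5 still bridges to Ru5, although the drawing gives no bond. H1 stays on N1, and at the end it holds O2 in an ion pair, and its own move was not followed.

OrbMol v2 imitates ωB97M-V/def2-TZVPD, and a small network trained at this level on like steps corrected its electronic energies. Zero-point energy is left out of the electronic energies, and a hydrogen moves in this step. The scale is gas-phase electronic energy, from the first minimum. From that zero the step climbs over an activation barrier of 7.1 kcal/mol. The start is one located arrangement of the partners, in one conformer, which need not be the lowest. The step ends 1.5 kcal/mol above its start. Only this step of the cycle was calculated.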